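Let us put on the board what the forecaster could see, and what not. It had the two reactants, `N[C:2]1([OH:1])N[CH:4]1O` and `C[CH:5]=[CH2:8]`, the product `C[CH:5]([CH3:8])[CH:4](O)N[C:2](N)=[O:1]`, and the list of bonds that change. It had no geometry of the saddle point and no energy.

We read the drawings ourselves for a moment. In the ring reactant, C2 and C4 are ring neighbours, and C2 carries the hydroxyl group made of O1 and H1. In propene, C5 bears the methyl group and C8 is the methylene end. Between reactants and product, O1-H1 breaks and C4-C2 breaks. C8-H1 forms and C4-C5 forms. C2-O1 rises to a double bond and C5-C8 drops to a single bond. The six atoms C4, C2, O1, H1, C8 and C5 make up the ring of reacting atoms at the transition state, and the product is one open-chain molecule.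

Now the forecaster's reasoning. The forecaster pictured a group transfer much like an ene reaction, with propene as the partner that takes up the hydrogen. It reasoned that opening the ring and gaining a carbonyl group flanked by two nitrogens should make the product strongly favoured. The forecaster thought that breaking a carbon-carbon single bond in one act with a hydrogen shift and a new carbon-carbon bond would be demanding. It reasoned that propene carries nothing to help it, and that the barrier should therefore be high. On the look of the transition state, the forecaster argued that so much energy release should keep the saddle point from being late. It thought that the ring bond would have to stretch substantially before the hydrogen could leave the oxygen, so it expected a central transition state. The forecaster expected a well elongated ring bond and an oxygen-hydrogen bond that would be only moderately stretched.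

We turn to the geometry. The saddle point shows 1.23 Å for C8-H1 and 2.51 Å for C4-C5 and 1.39 Å for O1-H1 and 1.74 Å for C4-C2 at the transition state. To say how far each bond has changed we need a convention: by bond order is meant the Wiberg bond order in the IAO basis, by charge the IAO charge, at B3LYP-D3(BJ)/def2-SVP on the data set's geometries. For the two bonds to hydrogen, O1-H1 stands at 67% of its change in bond order at the transition state, and C8-H1 stands at 61% of its change in bond order. For the two carbon-carbon bonds, C4-C2 stands at 38% of its change in bond order, and C4-C5 stands at 26% of its change in bond order. Across the two kinds of bond, at the transition state, C4-C2 is less advanced than O1-H1, and at the transition state, C8-H1 is further along than C4-C5. The forecaster's guess that the ring bond would run ahead of the hydrogen leaving the oxygen does not hold. For the set of four, the four forming and breaking bonds have made 48% of their change in bond order on average at the transition state, and the calculation gives a synchronicity of 0.78 at the transition state.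

How high does this saddle point stand? A word on conventions: unless something else is named, an energy here is an electronic energy at B3LYP-D3/TZVP in the gas phase, and a barrier is counted from the separate reactants, each as the data set optimised it on its own. The saddle point and the energies, at B3LYP-D3/TZVP, come from the RGD1 data set, which assigned the saddle point to this reaction with a trained classifier and reports no path followed from it at a DFT level; ours, on the data set's geometries, are the bond orders and charges, at B3LYP-D3(BJ)/def2-SVP. The calculation gives a 33.7 kcal/mol barrier in electronic energy at B3LYP-D3/TZVP in the gas phase (above the separate reactants, each as the data set optimised it on its own). For the two sides of the equation it gives a -73.0 kcal/mol reaction energy in electronic energy at B3LYP-D3/TZVP in the gas phase (between the molecules of the two sides, each as the data set optimised it on its own). For the way back it gives a reverse barrier in electronic energy at B3LYP-D3/TZVP in the gas phase (above the product as the data set optimised it on its own) that comes to 106.7 kcal/mol.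

Now we go item by item. On the barrier: the blind forecast of 38.0 kcal/mol for the barrier in electronic energy at B3LYP-D3/TZVP in the gas phase (above the separate reactants, each as the data set optimised it on its own) came out 4.3 kcal/mol too high. On the position of the saddle point: the blind forecast that the transition state would be central holds: the transition state is central. On the bond from oxygen to hydrogen: the blind forecast of 1.25 Å for O1-H1 at the transition state came out 0.14 Å too short, which counts as a hit. On the ring bond: the forecast of 2.10 Å for C4-C2 came out 0.36 Å too long.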